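What strikes a chemist first on seeing `COc1cccc([C:4](=[O:7])[CH:2]=[C:8]=[O:9])c1.[CH2:6]=[O:5]>>COc1cccc([C:4]2=[CH:2][C:8](=[O:9])[O:5][CH2:6][O:7]2)c1`? The forecaster judged the ketene carbon C8 to be the hot spot of the molecule, strongly electrophilic and open to attack.

The step drawn here, read from left to right, is a [4+2] cycloaddition of an alpha-oxoketene with a carbonyl compound to a 1,3-dioxin-4-one. Partner A is `COc1cccc([C:4](=[O:7])[CH:2]=[C:8]=[O:9])c1`, which bears C2, C4, O7, C8 and O9, and partner B is `[CH2:6]=[O:5]`, which bears O5 and C6.

Reading the drawing the way one reads a route on a whiteboard, C4 carries the methoxyphenyl ring, the oxygen O7 and C2, and C2 links on to C8, which carries O9. Partner B brings a single carbon-oxygen double bond. Two bonds form, O7-C6 and C8-O5. O7-C4, C2-C8 and C6-O5 each drop to a single bond, and C4-C2 rises to a double bond. The drawn product holds a six-membered ring with two oxygens in it, and the methoxyphenyl ring hangs on that new ring.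

A synthetic chemist wants three things from a step like this one: the height of the barrier, the length of the new bonds at the top, and the look of the top itself. The forecaster reasoned that the lone pair of the formaldehyde oxygen O5 would attack C8 directly. It reasoned that the acyl oxygen O7 could reach C6 with a lone pair of its own. The forecaster pictured both attacks in the plane of the ketene. The forecaster expected the two new bonds to grow unevenly. O5 should advance on C8 first, and the weaker O7-C6 bond should lag. The forecaster concluded that C8-O5 would be considerably shorter than O7-C6 at the transition state. The forecaster thought formaldehyde the most reactive carbonyl partner possible. It concluded that the barrier should be low. The forecaster expected a strongly exothermic step, since a ketene and a carbonyl double bond would give way to two sigma bonds and a stable ring. It inferred that the transition state should be early, with loose forming bonds.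

Now the calculation. It locates a saddle point for this step, with a single imaginary frequency of 152i cm-1. What follows is electronic energy at ωB97M-V/def2-TZVP on geometries from B3LYP-D3(BJ)/def2-SVP in the gas phase wherever nothing else is named, with each barrier counted from the complex of the two partners.

How high is the climb from the complex? On the geometries optimised at B3LYP-D3(BJ)/def2-SVP, the saddle point's and those of the minima on both sides, the barrier in electronic energy above the complex of the two partners in the gas phase comes to 4.7 kcal/mol at B3LYP-D3(BJ)/def2-SVP, 4.7 kcal/mol at B3LYP-D3(BJ)/6-31G(d), 9.5 kcal/mol at M06-2X/6-311+G(d,p), 4.1 kcal/mol at PBE0-D3(BJ)/def2-SVP and 8.1 kcal/mol at ωB97M-V/def2-TZVP. The blind forecast of 13.0 kcal/mol for the barrier in electronic energy above the complex of the two partners at ωB97M-V/def2-TZVP//B3LYP-D3(BJ)/def2-SVP in the gas phase lies 4.9 kcal/mol over the calculated value.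

The whole step carries a reaction energy in electronic energy between the minima at the two ends of the path at ωB97M-V/def2-TZVP//B3LYP-D3(BJ)/def2-SVP in the gas phase that comes to -29.8 kcal/mol.

What does each partner have to pay in distortion to reach the saddle point? The electronic distortion energy of partner B at B3LYP-D3(BJ)/def2-SVP in the gas phase, 1.1 kcal/mol, is smaller than that of partner A, 9.8 kcal/mol. Against that bill stands an electronic interaction energy of -12.8 kcal/mol between the two distorted partners at the transition state at B3LYP-D3(BJ)/def2-SVP in the gas phase. On the orbital side, the gap from the HOMO of partner B to the LUMO of partner A at B3LYP-D3(BJ)/def2-SVP, 5.6 eV, is larger than the gap from the HOMO of partner A to the LUMO of partner B at B3LYP-D3(BJ)/def2-SVP, 5.1 eV.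

Next come the two new bonds, one at a time. Start with the bond from the acyl oxygen to the carbon of partner B, where the optimised structure has O7-C6 at 2.19 Å at the transition state. The forecast of 2.30 Å for O7-C6 is 0.11 Å longer than the calculated value and counts as a hit. The other new bond runs from the oxygen of partner B to the ketene carbon, and the structure places C8-O5 at 2.18 Å. The forecast of 1.90 Å for C8-O5 is 0.28 Å shorter than the calculated value. For scale, the finished ring has O7-C6 at 1.42 Å at the product end of the path and C8-O5 at 1.39 Å.

A length tells a chemist where the atoms sit, and bond orders then tell how much bonding lies between them. The charges are IAO charges and the bond orders are of Wiberg's kind, in the IAO basis, at B3LYP-D3(BJ)/def2-SVP. The new pair comes in with an O7-C6 bond order of 0.17 at the transition state and a C8-O5 bond order of 0.16. Of the old bonds in the frame, the saddle point keeps an O7-C4 bond order of 1.63, a C2-C8 bond order of 1.50 and a C6-O5 bond order of 1.78. On average the two forming bonds stand at 15% of their change in bond order, and the calculation reports a synchronicity of 0.98 at the transition state. C8-O5 and O7-C6 are about equally far along at the transition state. The forecast that the two bonds would grow unevenly, with C8-O5 considerably shorter than O7-C6, does not hold. On where the saddle point sits along the path, the blind forecast that the transition state would be early holds: the transition state is early.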